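The question is how high the barrier is, and what the transition state looks like, in the step `C=[C:6](C)[C:8](=O)[OH:4]>>C=[CH:6]C.O=[C:8]=[O:4]`.

On seeing the structures, the forecaster thought of a single molecule shedding carbon dioxide, with nothing to assist it. The drawing supplies the atoms involved. C6 carries a methyl group, a double bond to a terminal methylene and the carboxyl carbon C8, and H4 sits on O4. C6-H4 forms, O4-H4 breaks, C8-C6 breaks, and C8-O4 rises to a double bond. The atoms O4, C8, C6 and H4 make up a ring of four atoms at the transition state.

The forecaster reasoned that no second molecule or intermediate would help, so the hydrogen would have to cross this tight ring. Such a ring was thought to force a near-square arrangement with poorly aligned orbitals. The forecaster argued that four-centre hydrogen shifts would be costly in themselves. It argued that a further penalty should come from C6, since a trigonal alkene carbon would have to accept the hydrogen in plane during the departure of the carboxyl group. A further cost was expected from the departing fragment, which would have to straighten from a bent acid group toward linear carbon dioxide. The forecaster concluded that all these costs would fall on the one barrier. The forecaster judged that the step would be close to balanced in energy, so the transition state should sit near the middle of the path. It inferred that O4-H4 would be clearly stretched with the hydrogen roughly midway between O4 and C6, and that C8-C6 should already be considerably lengthened.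

Now the answer from the calculation, beginning with the overall form of the path. In the calculation, the path runs in one stage.

Three bonds form or break, and their lengths are the next matter. The side that the hydrogen leaves opens the account. The optimised structure has an O4-H4 distance of 0.97 Å at the reactant end of the path, and the path carries it to an O4-H4 distance of 1.41 Å at the transition state. The forecast of 1.32 Å for O4-H4 is 0.09 Å shorter than the calculated value and counts as a hit.

The carbon-carbon bond is the next one to examine. It opens with a C8-C6 distance of 1.51 Å at the reactant end of the path and reaches a C8-C6 distance of 1.76 Å at the transition state. On this distance, the forecast of 2.05 Å for C8-C6 is 0.29 Å longer than the calculated value.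

The receiving side of the hydrogen's move remains. Here the computed geometry has a C6-H4 distance of 1.31 Å, set against a C6-H4 distance of 1.10 Å at the product end of the path.

Lengths alone leave the electrons out of the account, so bond orders and charges come next. By bond order is meant the Wiberg bond order in the IAO basis, by charge the IAO charge, at B3LYP-D3(BJ)/def2-SVP. Among the charges, the calculation pairs H4 with a charge of 0.36 e at the reactant end of the path with H4 with a charge of 0.33 e at the transition state. The atom receiving the hydrogen appears as C6 with a charge of -0.03 e at the reactant end of the path and as C6 with a charge of -0.16 e at the transition state.

The bonds of the ring carry a C6-H4 bond order of 0.42, an O4-H4 bond order of 0.25 and a C8-C6 bond order of 0.57. The remaining bond of the ring has a C8-O4 bond order of 1.42.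

How far has each bond come? O4-H4 has covered 70% of the way to its product bond order. C6-H4 has covered 44% of the way to its product bond order, and C8-C6 has covered 42% of the way to its product bond order. The three forming and breaking bonds have made 52% of their change in bond order on average, with a synchronicity of 0.83 at the transition state. The blind forecast that the transition state would be central holds: this is a central transition state.

The last question is the height of the climb. The level is ωB97M-V/def2-TZVP//B3LYP-D3(BJ)/def2-SVP in the gas phase and the energies are given in electronic energy, unless something else is named; a barrier is counted from the minimum at the reactant end of the path. With the saddle point and the minima on both sides kept as optimised at B3LYP-D3(BJ)/def2-SVP, the barrier in electronic energy above the minimum at the reactant end of the path in the gas phase comes to 63.0 kcal/mol at B3LYP-D3(BJ)/def2-SVP, 66.9 kcal/mol at M06-2X/def2-TZVP and 65.7 kcal/mol at ωB97M-V/def2-TZVP. The blind forecast of 68.0 kcal/mol for the barrier in electronic energy above the minimum at the reactant end of the path at ωB97M-V/def2-TZVP//B3LYP-D3(BJ)/def2-SVP in the gas phase lies 2.3 kcal/mol over the calculated value.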